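A: Here is the step as drawn: `[O-][S@@+](c1ccccc1O)[S@@+]([O-])c1ccc[c:2]c1OC[CH:7]=[CH2:5]>>[O-][S@@+](c1ccccc1O)[S@@+]([O-])c1ccc[c:2]2c1OC[C@H:7]2[CH2:5]`. C2 is a ring carbon that carries no hydrogen. Its ring neighbour bears the oxygen of the allyl group, and the other neighbour of that oxygen-bearing carbon bears a chain of two sulfur atoms leading to a hydroxyphenyl ring. From the oxygen, a methylene leads to C7, which carries one hydrogen and a double bond to the terminal methylene C5.

B: Which carbon of that double bond does C2 reach?

A: The inner one: C7-C2 forms. C5-C7 becomes a single bond, and no bond breaks as drawn. The product has a new five-membered ring of four carbons and one oxygen, and the radical centre sits on the methylene outside that ring.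

B: So what is this step called?

A: As drawn, the step is a closure of a five-membered ring by an aryl radical at an allyl group.

B: How far apart are the two carbons at the transition state, and what has the double bond become there?

A: The transition state has C7-C2 of length 2.31 Å at the saddle, with C5-C7 measuring 1.35 Å at the saddle point.

B: And the same alkene bond on either side of that structure?

A: The computation shows C5-C7 measuring 1.32 Å at the start of the path, and C5-C7 measuring 1.49 Å in the path's last minimum. The new ring has C7-C2 measuring 1.52 Å at the product end of the path.

B: How high is the barrier?

A: For the energies, the scale is gas-phase electronic energy, from the reactant-side minimum. The origin of both energies and geometries is the neural network potential OrbMol v2. The ring closure faces a 3.9 kcal/mol barrier. One initial conformer underlies the barrier.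

B: Where does the step finish?

A: It comes out at a reaction energy of -33.6 kcal/mol, between the two end minima. The potential was fitted to ωB97M-V with def2-TZVPD.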